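`c1coc([C:8](=[O:9])[SiH3:3])n1>>c1coc([C:8][O:9][SiH3:3])n1`

`c1cncc([C:8](=[O:9])[SiH3:3])c1>>c1cncc([C:8][O:9][SiH3:3])c1`

Read from left to right, both reactions drawn here are of one class: each is a 1,2-shift of silicon from carbon to oxygen in an acylsilane.

The single change between the two structures is the ring bonded directly to C8, an atom that gives up a bond in the reaction: an oxazol-2-yl group in the oxazol-2-yl member, a 3-pyridyl group in the 3-pyridyl member. The oxazole ring has five atoms, and its attachment carbon is bonded to both the ring oxygen and the ring nitrogen. The pyridine ring has six atoms, and one ring carbon stands between its nitrogen and the attachment carbon. Each reactant is an acylsilane in which C8 carries that ring, a silyl group through Si3, and a double bond to O9. In both members Si3-O9 forms and Si3-C8 breaks, while C8-O9 drops to a single bond. Each product is a siloxycarbene, with the silyl group on O9 and C8 bonded to O9 and the ring.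

Both levels are asked on one set of geometries, optimised at B3LYP-D3(BJ)/def2-SVP; at 1.0 kcal/mol or less a gap counts as too close to call; the barriers are told in electronic energy, in the gas phase; the zero of both barriers is the reactant at its lowest located minimum.

At B3LYP-D3(BJ)/def2-SVP the barrier is 39.4 kcal/mol for the oxazol-2-yl member and 36.0 kcal/mol for the 3-pyridyl member, a gap of 3.4 kcal/mol with the 3-pyridyl member as the lower.

The barriers at ωB97M-V/def2-TZVP are 33.5 kcal/mol for the oxazol-2-yl member and 29.2 kcal/mol for the 3-pyridyl member; the gap is 4.3 kcal/mol, and the lower barrier is the 3-pyridyl member's.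

The change from B3LYP-D3(BJ)/def2-SVP to ωB97M-V/def2-TZVP moves the oxazol-2-yl member's barrier by -5.9 kcal/mol and the 3-pyridyl member's by -6.8 kcal/mol; with its sign, as the 3-pyridyl member's barrier less the oxazol-2-yl member's, the gap reads -3.4 kcal/mol and then -4.3 kcal/mol: a move of 0.9 kcal/mol.

Across 98 counted pairs of 80 reactions in this class, a single barrier moves by a median of 6.8 kcal/mol, the gap of a pair by a median of 0.5 kcal/mol, signs left aside; eight of ten gaps keep within 1.0 kcal/mol; the order that is called at B3LYP-D3(BJ)/def2-SVP, in 60 pairs, stands at ωB97M-V/def2-TZVP in 54, is turned round in none and is too close to call in 6; this pair is among those counted.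

If a further pair of this class is in question, the estimate of the gap at ωB97M-V/def2-TZVP is the gap at B3LYP-D3(BJ)/def2-SVP, to within 1.0 kcal/mol in eight cases of ten; a single barrier is another matter: its median move, 6.8 kcal/mol, is at least twice the gap's, 0.5 kcal/mol; what is counted is how the change of level carries through a pair, not the error of either level.

Worked on this pair: a move of 0.9 kcal/mol, within the 1.0 kcal/mol that eight of ten keep; and the order stands: the lower barrier is the 3-pyridyl member's at B3LYP-D3(BJ)/def2-SVP and at ωB97M-V/def2-TZVP.

How often such an estimate holds was counted on some computed cases of the class; for further cases it may hold less often.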